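What sits on the reacting atoms? The molecule `CC[c:8]1[n:10][n:1][cH:9][n:7][n:4]1` is a six-membered ring of two carbons and four nitrogens. In it, C8 bears an ethyl group and C9 bears a hydrogen. Each of these carbons has two ring nitrogens as neighbours: N4 and N10 at C8, N1 and N7 at C9. The partner `[CH:11]#[CH:2]` has one hydrogen on each of C11 and C2.

What happens to these atoms? The step as drawn is `CC[c:8]1[n:10][n:1][cH:9][n:7][n:4]1.[CH:11]#[CH:2]>>CC[C@@:8]12[N:10]=[N:1][C@@H:9]([N:7]=[N:4]1)[CH:2]=[CH:11]2`. As drawn, from left to right, this step is a Diels-Alder reaction of an azine with an alkyne.

Which bonds change in the drawing? Two bonds form, C8-C11 and C9-C2. C11-C2 drops to a double bond. C8-N4, C8-N10, N7-C9 and N1-C9 each drop to a single bond, and N4-N7 and N10-N1 each rise to a double bond.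

How high should the barrier be? The forecaster reasoned that the four ring nitrogens would lower the frontier orbital energies of the ring. The alkyne should be a reluctant partner without a donor group. The ethyl group should push those orbitals up slightly and make the match marginally worse. The forecaster concluded that the barrier would stay thermally accessible.

How much energy should the step release? Two new carbon-carbon sigma bonds should outweigh the lost pi bond of the alkyne and the lost delocalization of the ring. The forecaster thought that this delocalization would be cheap to give up. The forecaster expected the bridged product to hold back some of the exothermicity. It concluded that the step would run clearly downhill.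

What is the reference for the numbers? Unless something else is named, an energy here is an electronic energy at ωB97M-V/def2-TZVP on geometries from B3LYP-D3(BJ)/def2-SVP in the gas phase and a barrier is counted from the separated molecules.

What does the saddle point cost on that footing? The calculation finds a barrier that comes to 17.5 kcal/mol above the separated molecules, in electronic energy at ωB97M-V/def2-TZVP//B3LYP-D3(BJ)/def2-SVP in the gas phase. The blind forecast of 22.0 kcal/mol for the barrier in electronic energy above the separated molecules at ωB97M-V/def2-TZVP//B3LYP-D3(BJ)/def2-SVP in the gas phase came out 4.5 kcal/mol too high.

What happens to the barrier as the kind of energy changes? Zero-point energy is the vibrational energy that a molecule keeps even in its lowest vibrational state. Including this term gives a barrier that comes to 18.8 kcal/mol above the separated molecules, in electronic energy with zero-point energy at ωB97M-V/def2-TZVP//B3LYP-D3(BJ)/def2-SVP in the gas phase. Enthalpy is the next kind, with a barrier that comes to 17.5 kcal/mol above the separated molecules, in enthalpy at ωB97M-V/def2-TZVP//B3LYP-D3(BJ)/def2-SVP in the gas phase.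

And free energy? The harmonic treatment yields a barrier that comes to 30.4 kcal/mol above the separated molecules, in free energy (harmonic, 1 atm) at ωB97M-V/def2-TZVP//B3LYP-D3(BJ)/def2-SVP in the gas phase. At B3LYP-D3(BJ)/def2-SVP in the gas phase, free energy (harmonic, 1 atm) in place of electronic energy raises the barrier, counted from the separated molecules, by 12.9 kcal/mol. The low modes treated after Grimme yield a barrier that comes to 29.8 kcal/mol above the separated molecules, in free energy (low modes after Grimme, 1 atm) at ωB97M-V/def2-TZVP//B3LYP-D3(BJ)/def2-SVP in the gas phase.

What remains is the standard state. The harmonic treatment then gives a barrier that comes to 28.5 kcal/mol above the separated molecules, in free energy (harmonic, 1 M) at ωB97M-V/def2-TZVP//B3LYP-D3(BJ)/def2-SVP in the gas phase. The treatment after Grimme gives a barrier that comes to 27.9 kcal/mol above the separated molecules, in free energy (low modes after Grimme, 1 M) at ωB97M-V/def2-TZVP//B3LYP-D3(BJ)/def2-SVP in the gas phase.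

Where does the step lead? The path ends with a reaction energy that comes to -37.1 kcal/mol between the minima at the two ends of the path, in electronic energy at ωB97M-V/def2-TZVP//B3LYP-D3(BJ)/def2-SVP in the gas phase. The same path shows a reaction energy that comes to -37.3 kcal/mol between the minima at the two ends of the path, in electronic energy at B3LYP-D3(BJ)/def2-SVP in the gas phase. The two sides show a reaction energy that comes to -40.6 kcal/mol between the separate, relaxed molecules of the two sides, in electronic energy at ωB97M-V/def2-TZVP//B3LYP-D3(BJ)/def2-SVP in the gas phase. The blind forecast of -28.0 kcal/mol for the reaction energy in electronic energy between the separate, relaxed molecules of the two sides at ωB97M-V/def2-TZVP//B3LYP-D3(BJ)/def2-SVP in the gas phase came out 12.6 kcal/mol too high.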